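Look at `C[CH:5](O)[CH:9](O)[NH:3]N.[H]/[N:6]=[CH:8]\C>>C[CH:8]([NH2:6])[CH:5](C)O.N/[N:3]=[CH:9]/O` and read the groups at the reacting atoms: C5 bears a methyl group and a hydroxyl group, its neighbour C9 bears another hydroxyl group and N3, N3 bears H3 and an amino group, and C8 bears a methyl group beside its double bond to N6. In this step a carbon-carbon bond forms, a hydrogen-nitrogen bond forms, a carbon-carbon bond breaks, a hydrogen-nitrogen bond breaks, a carbon-nitrogen single bond becomes a double bond and a carbon-nitrogen double bond becomes a single bond; the steps of its class, steps that start from two molecules, taken from a public data set and computed anew, all share this pattern of bonds between the same elements. The sorting looks at the changing bonds and at which of them share an atom, at nothing beyond in the molecules; the members hold up to 10 non-hydrogen atoms.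

What are you looking at? The molecule on the left is a hydrazine whose chain of three carbons ends at C9. Its partner is an imine, with one hydrogen on N6 and one on C8. Which bond joins the two carbons that bear the hydroxyl groups? That is C5-C9, and it breaks. What does C5 bond to instead? It bonds to C8: C5-C8 forms. Where does H3 end up? H3-N3 breaks and N6-H3 forms in the same step, and H3 passes from one nitrogen to the other. What about the two carbon-nitrogen bonds? C9-N3 rises to a double bond and C8-N6 drops to a single bond. How do the reacting atoms stand at the saddle point? C5, C9, N3, H3, N6 and C8 form a ring of six atoms. And what do you have on the right? You have two molecules. One is an amino alcohol, held by the new C5-C8 bond, with an amino group at C8 made up of N6 and its two hydrogens. The other holds the new C9-N3 double bond, with C9 bearing a hydroxyl group and one hydrogen.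

B3LYP-D3(BJ)/def2-SVP, gas phase, for energies, geometries and harmonic frequencies alike; in this class two molecules meet at the saddle point, and both barriers count from the separated molecules. A barrier with zero-point energy is the electronic barrier plus the change in the energy that vibrations retain at absolute zero. This step has an electronic barrier of 61.9 kcal/mol; with zero-point energy it stands at 59.2 kcal/mol: a correction of -2.7 kcal/mol. 91 of this class's steps give a median correction of -1.6 kcal/mol; their middle four fifths span -3.0 kcal/mol to -0.1 kcal/mol; the step told here lies inside that range. An estimate for a further step of the class: its electronic barrier with 1.6 kcal/mol taken off, give or take 1.5 kcal/mol; at least four counted steps in five bear that out. Checked on this step itself: 60.3 kcal/mol from the rule, 59.2 kcal/mol from the calculation, a distance of 1.1 kcal/mol, inside the margin. B3LYP-D3(BJ)/def2-SVP puts this step's electronic barrier too low: on the same geometries ωB97M-V/def2-TZVP gives 76.3 kcal/mol.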